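A: The drawing first: `[C@@H]12[C@@]3(C(C)([C@H](C2)CC[C@H]3C)C)CCC(=C2[C@@H]([OH:9])C[C@]21C)C.c1c(cc[n+:5](c1)[C:4](C)=O)N(C)C.O=C(C(C)C)[O-:7]>>CC1(C)[C@@]23[C@H]([C@]4(C)C[C@H]([O:9][C:4](=O)C)C4=C(C)CC3)C[C@@H]1CC[C@H]2C.[OH:7]C(C(C)C)=O.c1cc(cc[n:5]1)N(C)C`.

B: What does it show, atom by atom?

A: On the left, the substrate carries H9 on O9, the acetyl dimethylaminopyridinium has C4 bonded to the positively charged N5, and the isobutyrate has its negative charge on O7. On the right, O9 bears the acetyl group, the former H9 sits on O7, and N5 is neutral.

B: What class of step is this?

A: The drawing shows an acyl transfer from an acyl pyridinium ion to an alcohol, with a carboxylate taking the proton.

B: Which bonds change?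

A: O9-C4 forms and H9-O7 forms, while C4-N5 breaks and O9-H9 breaks.

B: What could somebody reason from the drawing alone?

A: The forecaster had the drawings, the bonds that change, the method and the questions, and no number. The forecaster pictured one concerted event with a cyclic arrangement. It expected the carboxylate to sit between the hydroxyl hydrogen and the acylpyridinium.

B: What should the gas phase do to the partners?

A: In the gas phase the forecaster expected a tight contact ion pair among the reactants. That attraction should be partly given up as charge is neutralised. The forecaster argued that this collapse of charge would be a strong driving force.

B: And the groups on the partners?

A: The forecaster reasoned that the dimethylamino group would make the acylpyridinium less electrophilic and the carbon-nitrogen bond stronger. That should raise the barrier somewhat. The secondary alcohol should meet some resistance as C4 turns tetrahedral. The forecaster argued that a carboxylate would be a powerful base in the gas phase, so that proton removal should assist the attack. The forecaster judged these pulls together and fixed on one figure for the barrier.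

B: And the proton?

A: The forecaster thought a bare carboxylate would bind a proton less strongly than an alkoxide, so the proton should move readily once O9 begins bonding to C4. H9 should lie close to the centre between the two oxygens and slightly past it toward O7. The O9-H9 bond should be clearly stretched.

B: Now the calculation. How much energy is at stake?

A: Values are gas-phase electronic energy, measured from the minimum at the start of the path; at the start of the path the molecules form a single complex. The geometries and energies were produced by a neural network potential named OrbMol v2. The potential imitates ωB97M-V with def2-TZVPD. A small network trained on like steps at the potential's target DFT level corrected each electronic energy. For the whole step, the calculation shows a reaction energy that comes to -18.6 kcal/mol from the first minimum to the last, with the products together as one complex.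

B: How high does the barrier lie?

A: It comes out as a barrier of 7.8 kcal/mol. The blind guess of 13.0 kcal/mol for the barrier turned out 5.2 kcal/mol too high. The start is one located arrangement of the partners, in one conformer, which need not be the lowest.

B: Now the bonds at the saddle point.

A: The Wiberg bond orders are those of GFN2-xTB. Around C4 there stands O9-C4 with a bond order of 0.41 at the transition state beside C4-N5 with a bond order of 0.80. Around H9 there stands H9-O7 with a bond order of 0.36 beside O9-H9 with a bond order of 0.47.

B: And the distances around C4?

A: The bond to N5 shows C4-N5 of length 1.46 Å at the path's start and C4-N5 measuring 1.54 Å at the transition state. The bond to O9 shows an O9-C4 distance of 1.85 Å at the transition state and O9-C4 measuring 1.36 Å at the path's product end.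

B: What about H9 on the side of O7?

A: Here the optimised structures have an H9-O7 length of 0.98 Å at the product end and H9-O7 measuring 1.26 Å in the transition state. The forecast of 1.19 Å for H9-O7 ended up 0.07 Å too short.

B: And on the side of O9?

A: There the computed structures have an O9-H9 length of 1.00 Å at the path's start and O9-H9 measuring 1.17 Å at the saddle point. The guess of 1.24 Å for O9-H9 ended up 0.07 Å too long. The electronic energies include no zero-point energy, and a hydrogen moves in this step. At the end of this path the pyridine has left the carbon; a shallow tetrahedral adduct on the way is not ruled out at the reference level.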